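How far along its path does the saddle point lie when boron passes from carbon to oxygen in this ketone?

Let us read the groups off the drawing, `C[B:5](C)[CH2:1][C:6](C1CCCC1)=[O:3]>>C[B:5](C)[O:3][C:6](C1CCCC1)=[CH2:1]`. On the left, B5 carries two methyl groups and is joined to C1. C1 is a methylene carbon that stands between B5 and C6. C6 is the carbonyl carbon: it holds O3 by a double bond, and it bears a cyclopentyl group as well as C1. That cyclopentyl group is a saturated ring of five carbons. O3 has C6 as its one neighbour. On the right, B5 still carries its two methyl groups, and its third partner is O3. O3 now bridges B5 and C6. C1 has become a methylene end, double-bonded to C6, and C6 keeps its cyclopentyl group. Both molecules are neutral.

The step drawn here, read from left to right, is a 1,3-shift of boron from carbon to oxygen in an alpha-boryl ketone.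

Now take the atoms one at a time, as you can with a pencil. Boron has three substituents in both structures: the two methyl carbons stay in place, and the third position changes hands from C1 to O3. The new bond B5-O3 forms. The bond B5-C1 breaks. That makes one bond made and one bond lost. The two bonds of the chain between them change as well: C1-C6 rises to a double bond, and C6-O3 drops to a single bond. Read the chain of atoms B5, C1, C6, O3 from end to end: the double bond stands between C6 and O3 on the left and between C1 and C6 on the right. C1 carries two hydrogens on both sides. The two structures are isomers, with one molecule going in and one coming out. The question, then, is where on the way between these two structures the saddle point stands, and how this step compares with others of its kind.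

Counted from the minimum at the reactant end of the path, the energies are electronic, at B3LYP-D3(BJ)/def2-SVP in the gas phase; how far a bond has come is measured by the share made of its change in Wiberg bond order from end to end of the path. 10.9 kcal/mol is the barrier, -16.7 kcal/mol the reaction energy. The saddle point has B5-O3 at 1.56 Å (bond order 0.73) and B5-C1 at 1.91 Å (bond order 0.52). On the mean the two forming and breaking bonds have come 52% of their way at the saddle point; the 32 steps of its class computed alike show a median of 52%, eight of ten between 50% and 54%: this step lies inside that span. Up to a reaction energy of -14.0 kcal/mol, their median, these steps make up the more downhill half, with saddle points at a median of 51%; the other half at 52%: within a point of each other: in this class the two halves do not part; this step is of the more downhill half. Its class beside two others computed alike, in the order of their median reaction energies; each gives that median and the median of how far the bonds have come at the saddle points: a Curtius rearrangement, 205 steps: -47.6 kcal/mol, 34%; this step's class, 32 steps: -14.0 kcal/mol, 52%; a loss of dinitrogen from a 2,5-disubstituted tetrazole to a nitrile imine, 215 steps: +18.9 kcal/mol, 68%. A next step of this step's class has 2 points to allow for around the class's median: eight of ten or more of its steps keep within that. At the more reliable ωB97M-V/def2-TZVP the median reaction energy for the Curtius rearrangement would be about -56 kcal/mol in place of -47.6 kcal/mol.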